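A: Start with the reactant, `C[C-:2]=[N+:1]=[N:7][CH:9]1O[CH2:4]1`. C2 carries a methyl group and a formal negative charge, and it is doubly bonded to N1, which carries the formal positive charge. N1 is doubly bonded to N7, and N7 hangs on C9.

B: And C9 is a ring atom of the epoxide, bonded to the oxygen and to C4. C4 is the methylene member of that three-membered ring.

A: The product is `C[C:2]1=[N:1][N:7]=[CH:9]O[CH2:4]1`. The drawn structures demand two things: C4-C2 forms and C4-C9 breaks. The oxygen keeps both of its carbon neighbours, so the small ring opens and a six-membered ring results, running from C2 through N1, N7, C9 and the oxygen to C4.

B: So the methylene carbon leaves C9 and ends up on C2. What about the chain between them?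

A: As drawn, C9-N7 rises to a double bond and N1-N7 drops to a single bond. In the transition state the reacting atoms C2, N1, N7, C9 and C4 form a ring of five atoms.

B: Then my questions. How high is the barrier? Where on the path does the transition state lie? And how do the lengths and bond orders of the two bonds at C4 stand at given points?

A: Conventions come in here: energies are given in electronic energy at B3LYP-D3(BJ)/def2-SVP in the gas phase, unless something else is named, and a barrier is counted from the minimum at the reactant end of the path. Also, bond orders are Wiberg bond orders in the IAO basis and charges are IAO charges.

B: Fine. Take a point on the reactant side of the stretch and look at C4 and its two carbon partners.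

A: There, at 23% of the stretch of the path in which the bonds change the electronic energy at B3LYP-D3(BJ)/def2-SVP in the gas phase is 39.4 kcal/mol above the minimum at the reactant end of the path, with C4-C2 at 2.39 Å (bond order 0.26), C4-C9 at 1.74 Å (0.66).

B: Where does the saddle point lie?

A: In the calculation, the transition state lies at 28% of the stretch of the path in which the bonds change.

B: And the height there?

A: The path tops out with a 40.0 kcal/mol barrier in electronic energy above the minimum at the reactant end of the path at B3LYP-D3(BJ)/def2-SVP in the gas phase.

B: Does a second method on the same geometries give another value?

A: The single-point treatment yields a 39.3 kcal/mol barrier in electronic energy above the minimum at the reactant end of the path at ωB97M-V/def2-TZVP//B3LYP-D3(BJ)/def2-SVP in the gas phase.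

B: How does the position of that saddle point count among the bond changes?

A: By the computed bond orders, judged by how far the bond changes have come, the transition state is early.

B: Is there any resting place between reactant and product?

A: As computed, the path runs in one stage.

B: Now each of the two bonds at C4 on its own. Where is the midpoint of the change for the closing contact?

A: For that one, C4-C2 reaches half of its change at 40% of the stretch of the path in which the bonds change.

B: And for the epoxide bond that opens?

A: Here C4-C9 reaches half of its change at 33% of that stretch.

B: Then go to the product end of the stretch and look at the same two distances and at the energy.

A: Near the end, at 97% of the stretch of the path in which the bonds change the electronic energy at B3LYP-D3(BJ)/def2-SVP in the gas phase is 26.9 kcal/mol below the minimum at the reactant end of the path, with C4-C2 at 1.78 Å (bond order 0.89), C4-C9 at 2.16 Å (0.03).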